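Which groups sit on the reacting atoms as drawn? The reaction is `c1cc[c:8]([N+:2]#[C-:1])c(-c2ncco2)c1>>c1cc[c:8]([C:1]#[N:2])c(-c2ncco2)c1`.

The step drawn here, read from left to right, is a rearrangement of an isocyanide to a nitrile.

What does C8 carry in the reactant? C8 is a carbon of a six-membered benzene ring, and it bears the isocyano group through N2. N2 carries a formal positive charge and is joined by a triple bond to the terminal carbon C1, which carries a formal negative charge. C1 has no other neighbour.

What stands next to C8? One ring neighbour of C8 bears a hydrogen. The other ring neighbour bears an oxazole, a five-membered ring of three carbons, one nitrogen and one oxygen. The oxazole is joined to the benzene ring through its carbon that lies between that nitrogen and that oxygen. The other three benzene carbons each bear a hydrogen.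

Which bonds change? C8-N2 breaks and C8-C1 forms. C8 is the atom common to both changes: the ring carbon exchanges one end of the same two-atom group for the other. The carbon-nitrogen triple bond stands on both sides of the arrow. The oxazole and its link to the benzene ring are also drawn alike on both sides.

What is new in the product? C8 now bears C1, and C1 holds the triple bond to N2, the terminal atom of a cyano group. The formal charges of the reactant are gone.

The geometries come from B3LYP-D3(BJ)/def2-SVP; the barriers, electronic energies in the gas phase, count from the reactant at its lowest located minimum. The barrier of this step: 42.2 kcal/mol at B3LYP-D3(BJ)/def2-SVP; 37.3 kcal/mol at ωB97M-V/def2-TZVP; the move, -4.9 kcal/mol. Eight of ten of the 192 steps of its class computed alike show a move between -5.7 kcal/mol and -4.8 kcal/mol, with a median of -5.0 kcal/mol: this step lies inside that span. Add the class's median to a barrier at B3LYP-D3(BJ)/def2-SVP: in eight of ten or more of these steps the sum lay within 0.7 kcal/mol of the barrier at ωB97M-V/def2-TZVP; on a next step of the class allow for as much. For this step the sum is 37.2 kcal/mol and the barrier at ωB97M-V/def2-TZVP 37.3 kcal/mol: 0.1 kcal/mol apart, within the allowance.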